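The first thought on seeing `C[C@H:9]1[CH:6]=[C:5](c2ccccn2)[CH2:2][N:8]=[N:7]1>>C/[CH:9]=[CH:6]/[C:5](c1ccccn1)=[CH2:2].[N:8]#[N:7]` goes to the six-membered ring with two doubly bonded nitrogens in it, and to the dinitrogen standing on the right-hand side. As drawn, from left to right, this step is a retro-Diels-Alder loss of dinitrogen from a 3,6-dihydropyridazine to a diene. In the ring, N7 sits on C9, which carries the methyl group and one hydrogen. C6 and C5 share the ring double bond, and C5 also bears the pyridyl ring. C2 is a bare methylene that links C5 to N8. Going from left to right, C9-N7 and C2-N8 break, C9-C6 and C5-C2 rise to double bonds, C6-C5 drops to a single bond, and N8-N7 rises to a triple bond.

The forecaster reasoned that dinitrogen was an exceptionally stable fragment to lose, and that the diene would gain conjugation with the pyridyl ring. It concluded that the step should be strongly exothermic. The transition state should therefore come early, with both carbon-nitrogen bonds stretched only moderately. The forecaster argued that the two bonds were unequal. The forecaster reasoned that radical or partial charge developing at C9 would be better stabilised there than at the bare methylene C2. It expected C9-N7 to end up longer than C2-N8 at the transition state. The forecaster thought the azo unit was already primed to become a triple bond. It judged that the methyl and pyridyl groups should ease the barrier slightly.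

The calculation's answers begin with the two bonds that have to go. The bond on the methyl-bearing side starts from a C9-N7 distance of 1.52 Å at the reactant end of the path and reaches a C9-N7 distance of 1.89 Å at the transition state. The forecast of 2.22 Å for C9-N7 is 0.33 Å longer than the calculated value. The methylene end of the ring starts from a C2-N8 distance of 1.51 Å at the reactant end of the path and reaches a C2-N8 distance of 1.77 Å at the transition state. The forecast of 2.05 Å for C2-N8 is 0.28 Å longer than the calculated value. Set side by side, C9-N7 at the transition state, 1.89 Å, is longer than C2-N8, 1.77 Å.

How high is the climb to that point? Unless something else is named, an energy here is an electronic energy at ωB97M-V/def2-TZVP on geometries from B3LYP-D3(BJ)/def2-SVP in the gas phase, and a barrier is counted from the reactant at its lowest located minimum. The calculation arrives at a barrier in electronic energy above the reactant at its lowest located minimum at ωB97M-V/def2-TZVP//B3LYP-D3(BJ)/def2-SVP in the gas phase that comes to 13.1 kcal/mol. The blind forecast of 27.0 kcal/mol for the barrier in electronic energy above the reactant at its lowest located minimum at ωB97M-V/def2-TZVP//B3LYP-D3(BJ)/def2-SVP in the gas phase lies 13.9 kcal/mol over the calculated value. The full step, from the ring to the diene and dinitrogen, comes with a reaction energy of -33.0 kcal/mol in electronic energy between the separate, relaxed molecules of the two sides at ωB97M-V/def2-TZVP//B3LYP-D3(BJ)/def2-SVP in the gas phase.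

Next comes the look of the transition state. By bond order is meant the Wiberg bond order in the IAO basis, by charge the IAO charge, at B3LYP-D3(BJ)/def2-SVP. The two bonds on their way out stand as C9-N7 with a bond order of 0.54 at the transition state and C2-N8 with a bond order of 0.64. Along the carbon chain the computed structure has C9-C6 with a bond order of 1.30, C5-C2 with a bond order of 1.22 and C6-C5 with a bond order of 1.50. The nitrogen pair appears as N8-N7 with a bond order of 2.34. N8 carries -0.09 e on N8 at the reactant end of the path and -0.06 e on N8 at the transition state. Its neighbour N7 carries -0.10 e on N7 at the reactant end of the path and -0.08 e on N7 at the transition state. As for the shape of the route, the path runs in one stage, with a synchronicity of 0.88 at the transition state. C9-N7 has covered 42% of the way to its product bond order at the transition state, and C2-N8 has covered 34% of the way to its product bond order. On average the two breaking bonds stand at 38% of their change in bond order. The blind forecast that the transition state would be early holds: the transition state is early.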